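Start with the drawing: `COC[C@@H:9]([CH3:2])[O:3][C:6](SC)=[S:8]>>COC[CH:9]=[CH2:2].CS[C:6](=[O:3])[SH:8]`. C9 is a secondary carbon: it carries one hydrogen, the methyl carbon C2, a methoxymethyl group and the oxygen O3. O3 links to C6, and C6 carries a methylthio group and the sulfur S8 through a double bond. On the right-hand side stand a terminal alkene, with the methoxymethyl group still on C9, and a small sulfur compound in which O3 is double-bonded to C6 and the former H2 stands on S8.

The step drawn here, read from left to right, is a Chugaev elimination.

Comparing the two sides, the H2-C2 bond breaks and the C9-O3 bond breaks, while the H2-S8 bond forms. C2-C9 rises to a double bond, O3-C6 rises to a double bond and C6-S8 drops to a single bond. In the transition state the reacting atoms form a ring of six atoms: H2, C2, C9, O3, C6 and S8.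

The forecaster reasoned that the thiocarbonyl sulfur S8 was a good internal acceptor for H2. It thought the secondary carbon C9 would ease the climb somewhat compared with a primary one. From that it inferred a figure for the barrier. The forecaster argued that the step would turn a thiocarbonyl into a much stronger carbonyl. It reasoned that this gain should make up for the weaker sulfur-hydrogen bond. The forecaster concluded that the electronic energy should end slightly below the reactant.

Now to the calculation. What follows is electronic energy at ωB97M-V/def2-TZVP on geometries from B3LYP-D3(BJ)/def2-SVP in the gas phase wherever nothing else is named, with each barrier counted from the reactant at its lowest located minimum. The saddle point stands at a 45.8 kcal/mol barrier in electronic energy above the reactant at its lowest located minimum at ωB97M-V/def2-TZVP//B3LYP-D3(BJ)/def2-SVP in the gas phase. On the height of that climb, the blind forecast of 33.0 kcal/mol for the barrier in electronic energy above the reactant at its lowest located minimum at ωB97M-V/def2-TZVP//B3LYP-D3(BJ)/def2-SVP in the gas phase was 12.8 kcal/mol too low.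

What is the zero here? The minimum at the reactant end of the path is a starting point of its own, and the count from it gives a 44.3 kcal/mol barrier in electronic energy above the minimum at the reactant end of the path at ωB97M-V/def2-TZVP//B3LYP-D3(BJ)/def2-SVP in the gas phase.

Next comes the method. With the saddle point and the minima on both sides kept as optimised at B3LYP-D3(BJ)/def2-SVP, the barrier in electronic energy above the reactant at its lowest located minimum in the gas phase comes to 39.9 kcal/mol at B3LYP-D3(BJ)/def2-SVP, 41.3 kcal/mol at B3LYP/6-31G(d), 47.0 kcal/mol at M06-2X/def2-TZVP, 46.1 kcal/mol at ωB97X-D/def2-SVP and 45.8 kcal/mol at ωB97M-V/def2-TZVP. Each method can also be set beside the geometry's own level. Taking them one at a time, going from B3LYP-D3(BJ)/def2-SVP to B3LYP/6-31G(d)//B3LYP-D3(BJ)/def2-SVP, in electronic energy in the gas phase, raises the barrier, counted from the reactant at its lowest located minimum, by 1.4 kcal/mol. Next, going from B3LYP-D3(BJ)/def2-SVP to M06-2X/def2-TZVP//B3LYP-D3(BJ)/def2-SVP, in electronic energy in the gas phase, raises the barrier, counted from the reactant at its lowest located minimum, by 7.1 kcal/mol. Likewise, going from B3LYP-D3(BJ)/def2-SVP to ωB97X-D/def2-SVP//B3LYP-D3(BJ)/def2-SVP, in electronic energy in the gas phase, raises the barrier, counted from the reactant at its lowest located minimum, by 6.2 kcal/mol.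

The surrounding medium comes last. First, going from the gas phase to a conductor-like polarizable continuum model of toluene at B3LYP-D3(BJ)/def2-SVP, in electronic energy, lowers the barrier, counted from the reactant at its lowest located minimum, by 1.2 kcal/mol. Then going from the gas phase to a conductor-like polarizable continuum model of acetonitrile at B3LYP-D3(BJ)/def2-SVP, in electronic energy, lowers the barrier, counted from the reactant at its lowest located minimum, by 2.2 kcal/mol. Finally, going from the gas phase to the SMD (solvation model based on density) continuum model of acetonitrile at B3LYP-D3(BJ)/def2-SVP, in electronic energy, lowers the barrier, counted from the reactant at its lowest located minimum, by 2.4 kcal/mol.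

Where the step leads is the last question. The step shows a reaction energy in electronic energy between the minima at the two ends of the path at ωB97M-V/def2-TZVP//B3LYP-D3(BJ)/def2-SVP in the gas phase that comes to 10.8 kcal/mol. The path also shows a reaction energy in electronic energy between the minima at the two ends of the path at B3LYP-D3(BJ)/def2-SVP in the gas phase that comes to 11.1 kcal/mol. The step closes with a reaction energy in electronic energy between the separate, relaxed molecules of the two sides at ωB97M-V/def2-TZVP//B3LYP-D3(BJ)/def2-SVP in the gas phase that comes to 16.0 kcal/mol. The blind forecast of -3.0 kcal/mol for the reaction energy in electronic energy between the separate, relaxed molecules of the two sides at ωB97M-V/def2-TZVP//B3LYP-D3(BJ)/def2-SVP in the gas phase was 19.0 kcal/mol too low.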